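What could the forecaster see? It had the drawn reaction, `[c:6]1(ccc[c:1](COS(=O)(O)=O)[cH:3]1)O[C@H]1[C@@H]([C@H]([C@H](O)[C@H](O1)CO)O)O.[CH3:5]>>O[C@@H]1[C@@H](O)[C@@H]([C@@H](CO)O[C@H]1O[C:6]1C=CC=[C:1](COS(O)(=O)=O)[C@@H:3]1[CH3:5])O`, and the bonds that change. It had no number at all: no energy and no length. The structures do give a good deal. C5, the methyl carbon, bonds to C3, the ring carbon between C1 and C6. C1 bears the methylene that carries the sulfate group, and C6 bears the oxygen that links the ring to the sugar. In the product C3 carries both its hydrogen and the new methyl group, and C1-C3 and C6-C3 each drop to a single bond as drawn. The change drawn is an attack of a small carbon radical at a ring carbon of a six-membered aromatic ring.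

Two things have to be known: how high the barrier is, and how long C3-C5 is at the transition state. The forecaster reasoned from addition of the same radical to plain benzene. It reasoned that the oxygen on C6 should stabilise the developing spin through its lone pair, and that the carbon substituent on C1 should help slightly. The forecaster expected an early transition state to feel only part of that benefit. The forecaster thought the sulfate ester should have little influence from behind its methylene group. It also reasoned that the large sugar and sulfate groups might add a slight attraction toward the incoming radical. The barrier should then come slightly below that of benzene. For a small, reactive radical the forecaster pictured an early transition state, with the forming bond long.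

How large is the barrier, and on what footing does the answer stand? OrbMol v2 (a neural network potential) supplied both geometries and energies. Gas-phase electronic energy is meant, measured from the isolated molecules. Addition of the methyl radical at C3 has a barrier that comes to 6.2 kcal/mol. The blind guess of 8.0 kcal/mol for the barrier came out 1.8 kcal/mol too high. And the balance of the whole step? Between the two sides the calculation places a -18.8 kcal/mol reaction energy between the isolated, relaxed molecules of the two sides. A single starting conformer stands behind the barrier.

Next, what does the ring do? The reactant has C6-C3 measuring 1.39 Å at the path's start and a C1-C3 distance of 1.38 Å at the path's start. The product has C6-C3 of length 1.50 Å at the path's end, a C1-C3 distance of 1.50 Å at the path's end and a C3-C5 distance of 1.55 Å at the product end of the path. The optimised transition state has C6-C3 of length 1.41 Å at the transition state and a C1-C3 distance of 1.41 Å at the transition state. One question remains: how far apart are the two reacting carbons in that structure? The forming bond stands at a C3-C5 distance of 2.18 Å at the transition state. The forecast of 2.28 Å for C3-C5 turned out 0.10 Å too long. The potential imitates ωB97M-V with def2-TZVPD. The energy of the separated reactants was raised by four tenths of a kcal/mol, to agree with DFT on related steps.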